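`O=[C:7]1[CH2:9][CH:5]=[CH:3][C@H:8](C2CCCC2)[O:6]1>>O=[C:7]=[O:6].C1CCC(/[CH:8]=[CH:3]\[CH:5]=[CH2:9])C1`

`CC(C)(C)[C@@H:8]1[CH:3]=[CH:5][CH2:9][C:7](=O)[O:6]1>>CC(C)(C)/[CH:8]=[CH:3]\[CH:5]=[CH2:9].O=[C:7]=[O:6]`

Each of the two reactions drawn here, read from left to right, is a retro-hetero-Diels-Alder loss of carbon dioxide from a 3,6-dihydro-2-pyranone to a diene.

The single change between the two structures is the group on C8: the cyclopentyl member carries a cyclopentyl group there, the tert-butyl member a tert-butyl group. Each reactant is a six-membered cyclic ester with one carbon-carbon double bond in its ring. The ring runs from the carbonyl carbon C7 through the methylene carbon C9 and the alkene carbons C5 and C3 to C8, which also holds one hydrogen, and the ring oxygen O6 links C8 back to C7. Two bonds break in both reactions, C9-C7 and C8-O6, and no pair of atoms that stands apart in the reactant becomes bonded. Across the remaining ring atoms, C9-C5 rises to a double bond, C3-C8 rises to a double bond, O6-C7 rises to a double bond, and C5-C3 drops to a single bond. The changed group thus stands directly on a reacting atom: C8 is one end of the breaking C8-O6 bond. Each reaction gives two products: carbon dioxide, made up of C7, O6 and the carbonyl oxygen, and a diene whose four-carbon chain runs C9, C5, C3, C8, with the changed group at its C8 end.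

Both members' barriers are counted from the reactant at its lowest located minimum; both kinds of energy are computed on one set of geometries, optimised at B3LYP-D3(BJ)/def2-SVP, with the harmonic frequencies from there; gaps of 1.0 kcal/mol or less are left uncalled; the numbers compared are barriers at B3LYP-D3(BJ)/def2-SVP in the gas phase; 298.15 K and 1 atm, ideal gas, are the conditions of the free energies. The cyclopentyl member comes to a barrier of 43.4 kcal/mol in electronic energy, the tert-butyl member to one of 48.3 kcal/mol: the two lie 4.9 kcal/mol apart, and the cyclopentyl member has the lower barrier. In free energy the barrier is 40.4 kcal/mol for the cyclopentyl member and 45.8 kcal/mol for the tert-butyl member, a gap of 5.4 kcal/mol with the cyclopentyl member as the lower. From electronic energy to free energy the cyclopentyl member's barrier moves by -3.0 kcal/mol and the tert-butyl member's by -2.5 kcal/mol; taken as the tert-butyl member's barrier less the cyclopentyl member's, the gap is +4.9 kcal/mol in electronic energy and +5.4 kcal/mol in free energy, a move of 0.5 kcal/mol. Over 387 counted pairs, made of 306 reactions of this class, the median size of a barrier's move is 2.1 kcal/mol, that of a gap's move 0.5 kcal/mol; 1.1 kcal/mol or less is the move of eight gaps in ten; counted over the 267 pairs whose gap is called in electronic energy: the same order in free energy in 242, the other order in 1, too close to call in 24; this pair is one of those counted. If a further pair of this class is in question, what the gap is in electronic energy serves as the estimate in free energy, and eight of ten stay within 1.1 kcal/mol of that; the barriers themselves move at least twice as far: 2.1 kcal/mol in the median against 0.5 kcal/mol; what is counted is what the change of the kind of energy does to a pair's gap, not the error of the harmonic treatment. Here the gap moves by 0.5 kcal/mol, which is within the allowance of 1.1 kcal/mol; the order of the two holds, with the cyclopentyl member the lower in electronic energy as in free energy.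

How often such an estimate holds was counted on some computed cases of the class; for further cases it may hold less often.

B3LYP-D3(BJ)/def2-SVP puts the electronic barriers too low: on the same geometries ωB97M-V/def2-TZVP gives 49.7 kcal/mol for the cyclopentyl member and 55.4 kcal/mol for the tert-butyl member.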